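`CO[B:9](OC)[C@H:8]1[CH:3]=[CH:6][CH:5]=[C:4]1c1ccncc1>>CO[B:9](OC)[C:4]1(c2ccncc2)[CH:8]=[CH:3][CH:6]=[CH:5]1`

`CO[B:9](OC)[C@@H:8]1[CH:3]=[CH:6][CH:5]=[C:4]1F>>CO[B:9](OC)[C:4]1(F)[CH:8]=[CH:3][CH:6]=[CH:5]1`

One class holds both reactions shown: taken from left to right as drawn, either one is a [1,5]-sigmatropic shift of a boryl group around a cyclopentadiene ring.

The 4-pyridyl member and the fluoro member each have one molecule on either side, and on either side that molecule carries a five-membered carbon ring and a dimethoxyboryl group. On the left-hand side of both reactions, boron B9 stands on the ring carbon C8, a saturated stereocentre that also bears a hydrogen; C4 is its neighbour in the ring. The ring double bonds on this side are C4-C5 and C6-C3. On the right-hand side, B9 stands on C4, which is the saturated ring atom there, and the ring has no stereocentre as drawn. The right-hand side has the new bond B9-C4, and B9-C8 is lost. C8-C3 rises to a double bond, and C5-C6 rises to a double bond. C4-C5 drops to a single bond, and C6-C3 drops to a single bond. The one group that is changed stands on C4: the 4-pyridyl member has a pyridine ring there, joined through the carbon opposite its nitrogen, and the fluoro member has a fluorine atom. The group therefore sits on an atom whose bonds change, on both sides of the reaction. On the left-hand side it is attached to a doubly bonded ring carbon next to the boron-bearing C8. On the right-hand side it shares C4 with B9.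

The four numbers rest on the structures optimised at B3LYP-D3(BJ)/def2-SVP, on which the harmonic frequencies are computed at the same level; right-hand side less left-hand side, taken between the reactant and the product, each at its lowest located minimum: that is either member's reaction energy; only the kind of energy changes; level and medium stay B3LYP-D3(BJ)/def2-SVP and the gas phase; two reaction energies within 1.0 kcal/mol of each other are too close to call; otherwise the more negative one is named as the lower; each free energy is that of ideal gases at 1 atm and 298.15 K.

In electronic energy the reaction energy of the 4-pyridyl member is 11.2 kcal/mol and that of the fluoro member 10.1 kcal/mol; the fluoro member's reaction energy is the lower of the two, by 1.1 kcal/mol.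

The 4-pyridyl member has a reaction energy of 10.8 kcal/mol in free energy, the fluoro member one of 10.5 kcal/mol: too close to call, the difference being 0.3 kcal/mol.

The difference, the fluoro member's reaction energy less the 4-pyridyl member's, is itself a reaction energy: that of a formal exchange, the fluoro member's reaction run forwards and the 4-pyridyl member's run backwards.

As the kind of energy changes, the 4-pyridyl member's reaction energy shifts by -0.4 kcal/mol, the fluoro member's by +0.4 kcal/mol; the difference between the two changes by 0.8 kcal/mol, from -1.1 kcal/mol to -0.3 kcal/mol.

For this class the count runs over 65 pairs, which draw on 50 reactions: signs aside, the median is 0.3 kcal/mol for a reaction energy's shift and 0.3 kcal/mol for a difference's change, and 0.7 kcal/mol bounds the change in eight pairs out of ten; for the 47 pairs that can be ranked in electronic energy, the ranking in free energy is the same in 42, reversed in none and too close to call in 5; this pair was itself counted.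

Looking ahead to the next pair of this class, no correction is applied: the difference in electronic energy is taken over in free energy, and eight times out of ten that misses by 0.7 kcal/mol or less; the ranking is kept in 42 of 47 ranked pairs; here the difference is no steadier than a single reaction energy, whose median shift is 0.3 kcal/mol against 0.3 kcal/mol; the 0.7 kcal/mol reflects how the differences scatter, not how accurate the harmonic treatment is.

This pair: a change of 0.8 kcal/mol in the difference, outside the 0.7 kcal/mol that covers eight pairs in ten; in electronic energy the lower reaction energy belongs to the fluoro member; in free energy the call is too close.

How often such an estimate holds was counted on some computed cases of the class; for further cases it may hold less often.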